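`N#Cc1cccc([C:8]2=[CH:10][CH2:4][CH:2]=[CH:5][CH2:9]2)c1`

Notes for later, starting from the drawing. A benzene ring with a cyano group meta to the link sits on C8, and C8 belongs to a six-membered ring with two double bonds. The methylene carbon C9 stands right next to C8. The other methylene carbon, C4, stands across the ring from C9, and C10 lies between C4 and C8. C10, C2 and C5 each carry one hydrogen and nothing else. The double bonds as drawn are C10-C8 and C5-C2.

The whole reaction as drawn: `N#Cc1cccc([C:8]2=[CH:10][CH2:4][CH:2]=[CH:5][CH2:9]2)c1>>N#Cc1cccc(-[c:8]2[cH:10][cH:4][cH:2][cH:5][cH:9]2)c1.[H][H]`.

Now read across the arrow. Each methylene carbon gives up one hydrogen: H4 comes from C4, H9 comes from C9, and the two atoms leave as a hydrogen molecule. So H4-C4 breaks, C9-H9 breaks, and H4-H9 forms. All of this happens in the same step. The ring is left with no methylene carbon, and all six of its carbons now belong to a benzene ring. The product is a biaryl, and the cyano group stays where it was on the other ring. No bond of that ring or of the cyano group stands among the bonds that change.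

Inside the reacting ring, C10-C8 and C5-C2 are double on the left of the arrow and benzene ring bonds on the right. C4-C10, C4-C2, C8-C9 and C9-C5 are single on the left and benzene ring bonds on the right. The two hydrogens also start from different surroundings: C9 is bonded to the carbon with the aryl group, while C4 is bonded to C10 and C2.

What does this single step cost?

Each number in a solvent rests on single points at the gas-phase geometries, in electronic energy at B3LYP-D3(BJ)/def2-SVP, and is set against the gas phase; the barrier is counted from the minimum at the reactant end of the path; up to 0.5 kcal/mol counts as about the same. In the calculation the step has a barrier of 46.4 kcal/mol in the gas phase. In the conductor-like model acetonitrile lowers the barrier by 0.3 kcal/mol and toluene lowers it by 0.2 kcal/mol: both count as about the same as in the gas phase. In SMD acetonitrile leaves the barrier unchanged to the tenth of a kcal/mol and toluene raises it by 0.1 kcal/mol: both count as about the same as in the gas phase. The conductor-like model and SMD lie within 0.5 kcal/mol of each other in the barrier, for each solvent. The charges are IAO charges. The named atoms are the six carbons of the diene ring as drawn, C8, C10, C4, C2, C5 and C9, plus the two hydrogens H4 and H9; at them H4-C4 and C9-H9 break, H4-H9 forms, and the ring bonds C4-C10, C4-C2, C8-C9, C9-C5, C10-C8 and C5-C2 change their order. At the transition state the named atoms bear 0.35 e less charge, signs aside, than at the reactant end of the path. Take 100 steps computed alike whose named atoms bear over 0.10 e less charge, signs aside, at the transition state: acetonitrile in the conductor-like model lowers the barrier in 31 of them, leaves it about the same in 37 and raises it in 32; this step is among the 37 with about the same barrier; in SMD acetonitrile leaves this step's barrier about the same.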